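`COC[NH2+:9][BH3-:1].C[C@@H](C(F)F)[CH:5]=[O:8]`

Exam question: for the step drawn below, name the bonds that change, locate the transition state and give the height of the barrier.

Nitrogen N9 carries a methoxymethyl group, two hydrogens with H9 among them, and the boron B1. B1 carries three hydrogens, with H1 among them. As drawn, N9 bears the positive formal charge and B1 the negative one. In the second molecule C5 is an aldehyde carbon: it holds one hydrogen, is double-bonded to O8 and stands next to a stereocentre that carries a methyl group and a difluoromethyl group. The reaction as drawn is `COC[NH2+:9][BH3-:1].C[C@@H](C(F)F)[CH:5]=[O:8]>>COC[NH:9][BH2:1].C[C@@H](C(F)F)[CH2:5][OH:8]`. The step drawn here, read from left to right, is a transfer of two hydrogens from an amine borane to a carbonyl group.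

Reading the two sides against each other, H9 moves from N9 to O8 and H1 moves from B1 to C5. H9-O8 and H1-C5 form; H9-N9 and B1-H1 break. On the right side, B1 keeps two hydrogens and N9 keeps one, with the methoxymethyl group still on N9. C5 now holds two hydrogens and O8 holds the former H9, so C5-O8 drops to a single bond. Both formal charges are gone on the right side.

What the drawing leaves open has to come from the calculation. In what comes, unless something else is named, barriers are counted from the complex of the two partners and given in electronic energy, in the gas phase, at B3LYP-D3(BJ)/def2-SVP. Throughout, the bond orders are of Wiberg's kind, in the IAO basis and the charges are IAO charges. Along the path the bonds change in one stage.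

The atoms to watch are H9 and H1, each with an old partner and a new one: N9 and O8 for H9, B1 and C5 for H1. Once 26% of the stretch of the path in which the bonds change lies behind, the electronic energy at B3LYP-D3(BJ)/def2-SVP in the gas phase has come to 4.6 kcal/mol above the complex of the two partners; H9-O8 measures 1.63 Å (bond order 0.12), H1-C5 measures 1.75 Å (0.16), H9-N9 measures 1.04 Å (0.77), B1-H1 measures 1.25 Å (0.79).

Where does the transition state lie? 47% of the stretch of the path in which the bonds change lies before the transition state. The climb to it comes out as a barrier that comes to 7.0 kcal/mol in electronic energy above the complex of the two partners at B3LYP-D3(BJ)/def2-SVP in the gas phase. Beside it stands a barrier that comes to 10.9 kcal/mol in electronic energy above the complex of the two partners at ωB97M-V/def2-TZVP//B3LYP-D3(BJ)/def2-SVP in the gas phase.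

How far have the four bonds come at that point? At the transition state the four forming and breaking bonds stand, on average, at 38% of their change in bond order; under 40% counts as early and over 60% as late, so it is early; the per cent of the stretch measures something else, the place on the way.

The bonds to look at next are H9-N9 and B1-H1. Once 100% of the stretch of the path in which the bonds change lies behind, the electronic energy at B3LYP-D3(BJ)/def2-SVP in the gas phase has come to 11.7 kcal/mol below the complex of the two partners; H9-O8 measures 0.98 Å (bond order 0.79), H1-C5 measures 1.11 Å (0.89), H9-N9 measures 1.87 Å (0.08), B1-H1 measures 1.98 Å (0.06).

At 100% of that stretch the path is not yet at its end: the energy there lies 14.4 kcal/mol above the minimum at the product end of the path. The calculation finds a -26.1 kcal/mol reaction energy in electronic energy between the minima at the two ends of the path at B3LYP-D3(BJ)/def2-SVP in the gas phase.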